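Let us put the reactant on the board, `N/[C:8](=[CH:5]\O)[CH2:3][CH:2]=O`, and read off what sits where. C8 carries an amino group and is drawn with a double bond to C5, and C5 carries a hydroxyl group. On its other side C8 is joined to the methylene carbon C3, and C3 holds the aldehyde carbon C2. Now the product, `N[C:8]1([CH:2]=O)[CH:5](O)[CH2:3]1`. Here C8, C5 and C3 make up a three-membered ring as drawn, and the formyl group now stands on C8 next to the amino group.

Let us list what that demands of the bonds. C3-C5 forms, and that is the bond which gives the small ring. C8-C2 forms, and this places the aldehyde carbon on C8. C3-C2 breaks, so the methylene carbon gives up the formyl group. C8-C5 drops to a single bond. The whole reaction is `N/[C:8](=[CH:5]\O)[CH2:3][CH:2]=O>>N[C:8]1([CH:2]=O)[CH:5](O)[CH2:3]1`, and the four reacting atoms C8, C5, C3 and C2 form a ring of four atoms at the transition state.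

What do we want to know? How high is the barrier for such a shift of a formyl group? Where on the path does the transition state lie? Do the bonds change one after the other, and does the path pause anywhere?

Two conventions, then we walk. For everything about bonding, bond orders are Wiberg bond orders in the IAO basis. For every energy, barriers are counted from the minimum at the reactant end of the path; unless something else is named they are given in electronic energy, in the gas phase, at B3LYP-D3(BJ)/def2-SVP.

We start at the reactant end of the stretch and look at the aldehyde carbon C2, which stands between its old partner and its new one. There, 1% into the stretch of the path in which the bonds change, the electronic energy at B3LYP-D3(BJ)/def2-SVP in the gas phase stands at 41.4 kcal/mol above the minimum at the reactant end of the path; C3-C5 is 2.29 Å long (bond order 0.06), C8-C2 is 2.04 Å long (0.20), C3-C2 is 1.45 Å long (1.04).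

Where is the top? In the calculation the transition state comes at 38% of the stretch of the path in which the bonds change. The climb to it appears as a barrier in electronic energy above the minimum at the reactant end of the path at B3LYP-D3(BJ)/def2-SVP in the gas phase that comes to 68.8 kcal/mol. A single-point energy on the same geometries gives a barrier in electronic energy above the minimum at the reactant end of the path at ωB97M-V/def2-TZVP//B3LYP-D3(BJ)/def2-SVP in the gas phase that comes to 66.6 kcal/mol.

Now we go past the top and look at the same three distances again, with an eye on what still ties the formyl carbon to the methylene carbon. At this point, 75% into the stretch of the path in which the bonds change, the electronic energy at B3LYP-D3(BJ)/def2-SVP in the gas phase stands at 50.9 kcal/mol above the minimum at the reactant end of the path; C3-C5 is 1.55 Å long (bond order 0.93), C8-C2 is 1.50 Å long (0.96), C3-C2 is 1.83 Å long (0.54).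

Does the path pause on the way? The computed profile says that the path runs in one stage.

That leaves the question of sequence for the bond that has to go. For the ring bond against it, along the path C3-C5 changes before C3-C2. For the bond that receives the formyl group, along the path C3-C2 lags behind C8-C2.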